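I start at the reactant end of the path, with two molecules apart. The reaction as drawn is `C/[N+:3]([O-:8])=[CH:6]/c1ccc(F)cc1.FC[C:4]#[CH:1]>>C[N:3]1[O:8][CH:1]=[C:4](CF)[C@H:6]1c1ccc(F)cc1`.

I take the left partner. N3 carries a methyl group and O8. N3 has the formal positive charge and O8 the formal negative charge. C6 is double-bonded to N3, and it carries one hydrogen and the fluorophenyl group. Now the right partner. C4 and C1 share a triple bond. C1 is the terminal carbon, with its hydrogen. C4 carries the fluoromethyl group. I commit to that reading and move on.

Now the right side of the arrow. The product holds a five-membered ring, with N3, O8, C1, C4 and C6 in turn. C6 keeps the fluorophenyl group, C4 keeps the fluoromethyl group, and N3 keeps its methyl group. I list what must happen. Two bonds form: C6-C4 and O8-C1. C6-N3 drops to a single bond. C4-C1 is triple on the left and double on the right.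

The step drawn here, read from left to right, is a 1,3-dipolar cycloaddition of a nitrone to an alkyne.

Two things stay open for me: where the transition state lies, and in what order the new bonds change. I settle my terms now: the setting, unless another is named: electronic energy, B3LYP-D3(BJ)/def2-SVP, the gas phase, with a barrier measured from the complex of the two partners. For the bonds, the bond orders are of Wiberg's kind, in the IAO basis.

I take the path from here, point by point. I watch two pairs of atoms: C6 with C4, and O8 with C1. 2% of the way along the stretch of the path in which the bonds change, the electronic energy at B3LYP-D3(BJ)/def2-SVP in the gas phase lies 7.0 kcal/mol above the complex of the two partners; C6-C4 measures 2.69 Å (bond order 0.05), O8-C1 measures 2.42 Å (0.08).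

Where does the transition state lie? The transition state lies at 42% of the stretch of the path in which the bonds change. At the transition state the calculation finds a barrier that comes to 16.4 kcal/mol above the complex of the two partners, in electronic energy at B3LYP-D3(BJ)/def2-SVP in the gas phase. Beside it stands a barrier that comes to 18.9 kcal/mol above the complex of the two partners, in electronic energy at ωB97M-V/def2-TZVP//B3LYP-D3(BJ)/def2-SVP in the gas phase.

How far have C6-C4 and O8-C1 come at the transition state? The two forming bonds have made 32% of their change in bond order at the transition state, on average: by that measure (under 40% early, over 60% late) it is early; where it lies on the way, in per cent of the stretch, is another measure.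

Do O8-C1 and C6-C4 change together, or one after the other? Along the path O8-C1 and C6-C4 change together. I check each bond on its own: C6-C4 reaches half of its change at 55% of the stretch of the path in which the bonds change, and O8-C1 reaches half of its change at 54% of that stretch. Along the path the bonds change in one stage.

Then I return to C6-C4 and O8-C1. 77% of the way along the stretch of the path in which the bonds change, the electronic energy at B3LYP-D3(BJ)/def2-SVP in the gas phase lies 6.4 kcal/mol below the complex of the two partners; C6-C4 measures 1.82 Å (bond order 0.77), O8-C1 measures 1.62 Å (0.84).

The point at 77% of that stretch is not the path's end: its energy stands 32.2 kcal/mol above the minimum at the product end of the path. The calculation gives a reaction energy that comes to -38.6 kcal/mol between the minima at the two ends of the path, in electronic energy at B3LYP-D3(BJ)/def2-SVP in the gas phase.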